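In `C[C:1](CC(F)(F)F)=[O+:9][BH3-:3]>>C[C@@H:1](CC(F)(F)F)[O:9][BH2:3]` the bond to make is H3-C1 and the bond to break is B3-H3. As drawn, from left to right, this step is a hydride shift from boron to carbon in the Lewis adduct of a borane and a carbonyl compound. The reactant, `[BH3-:3][O+:9]=[C:1](C)CC(F)(F)F`, is a methyl ketone whose oxygen O9 is bonded to boron: a borane unit with three hydrogens on B3, H3 among them. As drawn it carries a formal plus charge on O9 and a formal minus charge on B3. The carbonyl carbon C1 bears a methyl group and a methylene group, and that methylene carries the trifluoromethyl group. The product, `[BH2:3][O:9][C@@H:1](C)CC(F)(F)F`, is a neutral borane with two hydrogens on B3 and an alkoxy group attached through O9. Both formal charges are gone. C1-O9 drops to a single bond. C1 now has four different partners, the former H3, O9, the methyl group and the methylene group, and it is drawn as a stereocentre of one configuration. The geometries come from B3LYP-D3(BJ)/def2-SVP and stay the same at both levels; the comparison is of electronic energies in the gas phase; reaction energies are differences between the reactant and the product, each at its lowest located minimum. From M06-2X/def2-TZVP to ωB97M-V/def2-TZVP this step's reaction energy goes from -38.5 kcal/mol to -36.2 kcal/mol: a shift of +2.3 kcal/mol. Within the class, over 253 counted steps, the shift has its median at +2.2 kcal/mol; +1.8 kcal/mol to +2.6 kcal/mol holds eight of ten; this step is among those counted and lies inside that span. With a further step of this class in hand, its reaction energy at M06-2X/def2-TZVP plus 2.2 kcal/mol stands for the one at ωB97M-V/def2-TZVP, with a margin of 0.4 kcal/mol, as far as that span reaches from the median; the margin is on the shift between the two levels alone, not on how accurate either level is. Worked on this step, -38.5 kcal/mol plus 2.2 kcal/mol makes -36.3 kcal/mol, against -36.2 kcal/mol at ωB97M-V/def2-TZVP, a gap of 0.1 kcal/mol, inside the margin.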